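`C[C:4](=[O:9])/[CH:6]=[C:2](/c1ccc(C(F)(F)F)cc1)[CH3:3]>>C/[C:4]([OH:9])=[CH:6]/[C:2](c1ccc(C(F)(F)F)cc1)=[CH2:3]`

`CC/[C:2]([CH3:3])=[CH:6]/[C:4](C)=[O:9]>>CC[C:2](=[CH2:3])/[CH:6]=[C:4](/C)[OH:9]`

One class holds both reactions shown: taken from left to right as drawn, either one is a [1,5] sigmatropic shift of hydrogen from a methyl group, cis to the carbonyl group, to the oxygen of an enone or enal, giving a dienol.

The same five heavy atoms and the same hydrogen carry the change in both reactions, under the same labels: O9, C4, C6, C2, C3 and H3. On the left-hand side of the 4-(trifluoromethyl)phenyl member and of the ethyl member stands an open-chain enone. C4 is its carbonyl carbon, O9 its carbonyl oxygen, C6 the alkene carbon next to the carbonyl group, and C2 the other alkene carbon. C3 is a methyl carbon on C2, and H3 is one of its three hydrogens. On the right-hand side of each stands a dienol, with a hydroxyl group on C4 and a methylene end at C3.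

Reading from left to right, the H3-O9 bond is new and the H3-C3 bond is gone. C3-C2 rises to a double bond, and so does C6-C4. C2-C6 drops to a single bond, and so does C4-O9.

One group differs between the two members. In the 4-(trifluoromethyl)phenyl member, C2 carries a benzene ring through one of its ring carbons, and the trifluoromethyl group stands on the ring carbon opposite that one. In the ethyl member, C2 carries an ethyl group through its methylene carbon. On both sides of each reaction this group stands directly on C2, an atom whose bonds change, and C2 is bonded to C3 and C6.

Lower means further towards the negative; at 1.0 kcal/mol or less apart, two reaction energies are too close to call; the structures of reactants and products were optimised once, at B3LYP-D3(BJ)/def2-SVP, and their harmonic frequencies come from that level too; right-hand side less left-hand side, taken between the reactant and the product, each at its lowest located minimum: that is either member's reaction energy; the level B3LYP-D3(BJ)/def2-SVP and the gas phase are common to the four reaction energies; each free energy is that of ideal gases at 1 atm and 298.15 K.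

For the reaction energy in electronic energy the calculation returns 9.8 kcal/mol for the 4-(trifluoromethyl)phenyl member and 11.8 kcal/mol for the ethyl member, so that the 4-(trifluoromethyl)phenyl member lies 2.0 kcal/mol lower.

Taken in free energy, the reaction energy is 12.1 kcal/mol in the 4-(trifluoromethyl)phenyl member's case and 13.0 kcal/mol in the ethyl member's: a difference of 0.9 kcal/mol, too close to call.

Subtracting the 4-(trifluoromethyl)phenyl member's reaction energy from the ethyl member's gives the energy of a formal exchange: the ethyl member's reaction forwards, the 4-(trifluoromethyl)phenyl member's backwards.

From electronic energy to free energy, +2.3 kcal/mol is the shift of the 4-(trifluoromethyl)phenyl member's reaction energy and +1.2 kcal/mol that of the ethyl member's; with its sign, the difference is +2.0 kcal/mol before and +0.9 kcal/mol after the change, 1.1 kcal/mol apart.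

In this class, where 75 pairs of 67 reactions are counted, the median shift of a reaction energy is 1.5 kcal/mol in size, the median change of a difference 0.3 kcal/mol; eight in ten differences change by 0.5 kcal/mol or less; a lower member can be named in electronic energy in 44 pairs: in free energy the same member is lower in 39, the other in none, and the call is too close in 5; that count includes this pair.

For a pair of the class that was not counted, take the difference in free energy to be its value in electronic energy: within 0.5 kcal/mol of that value eight times out of ten; the ranking is kept in 39 of 44 ranked pairs; single reaction energies are shifted at least twice as much, 1.5 kcal/mol against 0.3 kcal/mol in the median; whether the harmonic treatment is right in itself, these counts do not say.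

For this pair the rule is off by 1.1 kcal/mol, a miss outside the 0.5 kcal/mol that covers eight pairs in ten; in electronic energy the lower reaction energy belongs to the 4-(trifluoromethyl)phenyl member; in free energy the call is too close.

How often such an estimate holds was counted on some computed cases of the class; for further cases it may hold less often.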